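Two bonds have to be made in `CC(C)(C)[N:5]=[N+:8]=[N-:2].C[C:6]([N+](=O)[O-])=[CH2:4]>>CC(C)(C)[N:5]1[N:8]=[N:2][CH2:4][C@@:6]1(C)[N+](=O)[O-]`: N5-C6 and N2-C4. C6-C4 drops to a single bond, and N5-N8 drops to a single bond as well.

The azide is a chain of three nitrogens, N5, N8 and N2. N5 carries the tert-butyl group, N8 stands in the middle with the formal positive charge, and N2 is the free end with the formal negative charge. The alkene has its double bond between C6 and C4. C6 carries a methyl group and the nitro group, and C4 is a methylene end. On the right side of the drawing N5 is bonded to C6 and N2 to C4, so the five atoms N5, N8, N2, C4 and C6 close a ring. Inside that ring N8 and N2 are joined by a double bond, N5 keeps the tert-butyl group, and C6 holds the methyl group, the nitro group, N5 and C4.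

The step drawn here, read from left to right, is a 1,3-dipolar cycloaddition of an azide to an alkene.

The path can now be followed from the left side of the drawing to the right. Unless the sentence names something else, read every energy as electronic energy at B3LYP-D3(BJ)/def2-SVP in the gas phase and every barrier as measured from the complex of the two partners. Bond orders are Wiberg bond orders in the IAO basis.

How far apart do N5 and C6 stand near the start of the stretch in which the bonds change, and how far apart N2 and C4? 3% of the way along the stretch of the path in which the bonds change, the electronic energy at B3LYP-D3(BJ)/def2-SVP in the gas phase lies 8.7 kcal/mol above the complex of the two partners; N5-C6 measures 2.54 Å (bond order 0.05), N2-C4 measures 2.51 Å (0.07).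

Where on that stretch does the transition state lie? The transition state lies at 45% of the stretch of the path in which the bonds change.

How high does that saddle point stand? The calculation sets the climb at a barrier of 20.5 kcal/mol above the complex of the two partners, in electronic energy at B3LYP-D3(BJ)/def2-SVP in the gas phase. Beside it stands a barrier of 24.9 kcal/mol above the complex of the two partners, in electronic energy at ωB97M-V/def2-TZVP//B3LYP-D3(BJ)/def2-SVP in the gas phase.

How far have the bond changes come at the saddle point, taken over all of them? Judged by how far the bond changes have come at the transition state, 39% on average (under 40% early, over 60% late), the transition state is early; the per cent of the stretch says where it lies on the way, which is another measure. The path runs in one stage.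

What separates N5 from C6 and N2 from C4 on the product side of the transition state, and what energy goes with those distances? 76% of the way along the stretch of the path in which the bonds change, the electronic energy at B3LYP-D3(BJ)/def2-SVP in the gas phase lies 8.4 kcal/mol above the complex of the two partners; N5-C6 measures 1.90 Å (bond order 0.65), N2-C4 measures 1.57 Å (0.89).

The point at 76% of that stretch is not the path's end: its energy stands 23.8 kcal/mol above the minimum at the product end of the path. The whole step has a -15.4 kcal/mol reaction energy between the minima at the two ends of the path, in electronic energy at B3LYP-D3(BJ)/def2-SVP in the gas phase.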